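`C/[CH:6]=[CH:4]\[CH:3]=[C:2](/N)O`

Student: What happens to this ring closure when the methyl group on C2 is replaced by an amino group?

Tutor: Let us start with what stays the same in both reactions. Each begins with an open chain of four carbons in a row, C2, C3, C4 and C6, with one double bond between C2 and C3 and another between C4 and C6. C6 carries a methyl group, and C2 carries a hydroxyl group. Here are the two reactions, amino member and then methyl member: `C/[CH:6]=[CH:4]\[CH:3]=[C:2](/N)O>>C[CH:6]1[CH:4]=[CH:3][C:2]1(N)O` and `C/[CH:6]=[CH:4]\[CH:3]=[C:2](/C)O>>C[CH:6]1[CH:4]=[CH:3][C:2]1(C)O`. In both, C2-C6 forms, and this new bond closes a four-membered ring. C2-C3 drops to a single bond, C3-C4 rises to a double bond, and C4-C6 drops to a single bond.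

One thing differs: the second group on C2, which is amino in one reaction and methyl in the other. That group sits directly on a reacting atom, one that gains a bond. This leaves three questions open. How high is each barrier? What charge sits on each end of the new bond at the transition state? Where does each step end?

Take the barriers to begin with. Before any number, the convention: Unless something else is named, an energy here is an electronic energy at ωB97M-V/def2-TZVP on geometries from B3LYP-D3(BJ)/def2-SVP in the gas phase, and a barrier is counted from the minimum at the reactant end of the path. For this pair, from the methyl member to the amino member the barrier in electronic energy above the minimum at the reactant end of the path at ωB97M-V/def2-TZVP//B3LYP-D3(BJ)/def2-SVP in the gas phase goes up by 4.2 kcal/mol, from 44.8 kcal/mol to 49.0 kcal/mol. The geometry calculations themselves come to a barrier of 48.0 kcal/mol in electronic energy above the minimum at the reactant end of the path at B3LYP-D3(BJ)/def2-SVP in the gas phase for the amino member. Beside it stands a barrier of 44.0 kcal/mol in electronic energy above the minimum at the reactant end of the path at B3LYP-D3(BJ)/def2-SVP in the gas phase for the methyl member.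

Now look at the transition states, with one word on the charges: the bond orders are of Wiberg's kind, in the IAO basis and the charges are IAO charges, at B3LYP-D3(BJ)/def2-SVP. As for the position along the path, the transition state is central in both members. The group that was changed stands on C2. C2 is therefore the atom to ask about next. What charge does it carry at the saddle point? In the calculation, the charge on C2 at the transition state of the amino member, 0.34 e, is more positive than that at the transition state of the methyl member, 0.25 e. Then comes C6, the other end of the forming bond. Here the computed picture is that the charge on C6 at the transition state of the amino member, -0.23 e, is more negative than that at the transition state of the methyl member, -0.16 e.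

Next, the far end of the path, where both products hold the four-membered ring. Comparing the two ends of the path, the calculation has the reaction energy in electronic energy between the minima at the two ends of the path at ωB97M-V/def2-TZVP//B3LYP-D3(BJ)/def2-SVP in the gas phase for the amino member, 15.7 kcal/mol, is higher than that for the methyl member, 10.7 kcal/mol.

Does the charge on C6 at the transition state go along with the barrier here?

In this pair the lower barrier in electronic energy above the minimum at the reactant end of the path at ωB97M-V/def2-TZVP//B3LYP-D3(BJ)/def2-SVP in the gas phase goes with the less negative charge on C6 at the transition state.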